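I start from `CC1(C)N=C[O:10][CH2:12]1`, and beside it I set `[H]/N=[C:11](\[NH2:8])[CH2:1][C:4](=C)CC`. These are my two starting molecules: the left one opens the first reaction, the right one opens the second reaction. I read each one atom by atom, then I read its arrow.

I take the first molecule now. It is a ring of five atoms. I walk round it. A carbon with two methyl groups, then a ring nitrogen, then a ring carbon with one hydrogen, doubly bonded to that nitrogen, then O10, then C12, and C12 is joined back to the carbon with the methyl groups. C12 is a methylene: it carries H12a and H12b. O10 has two single bonds, one to C12 and one to the ring carbon with the single hydrogen. The ring nitrogen has no hydrogen. The carbon with the methyl groups carries no hydrogen of its own. That makes seven heavy atoms, and the drawing shows no formal charge anywhere.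

Now the arrow. The whole step is `CC1(C)N=C[O:10][CH2:12]1>>CC1(C)N=C[O+:10]=[C-:12]1.[H][H]`. Two products stand on the right: `CC1(C)N=C[O+:10]=[C-:12]1` and `[H][H]`. The ring survives with all five atoms. The methyl groups are untouched, and the ring nitrogen keeps its double bond. What changes sits at one corner of the ring. C12-H12a breaks. C12-H12b breaks. H12a-H12b forms, and the two hydrogens leave as a hydrogen molecule. C12-O10 rises to a double bond. The drawing puts a plus on O10 and a minus on C12, and C12 carries no hydrogen at the end. What is there now that was absent at the start: a pair of opposite formal charges inside the ring, and a free molecule of hydrogen. At the transition state C12, H12a and H12b form a ring of three atoms, and C12-O10 lies outside it.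

Now the second molecule. It has no ring. It is an open chain. C11 carries two nitrogens: N8 as an amino group, and another nitrogen doubly bonded to C11 with one hydrogen of its own. C11 is also bonded to C1, a methylene. C1 runs on to C4. C4 has a double bond to a terminal methylene and a single bond to an ethyl group. That makes eight heavy atoms, and again the drawing shows no formal charge.

The whole step is `[H]/N=[C:11](\[NH2:8])[CH2:1][C:4](=C)CC>>N=[C:11]=[CH2:1].C=[C:4](CC)[NH2:8]`. Its two products are `N=[C:11]=[CH2:1]` and `C=[C:4](CC)[NH2:8]`. C11-N8 breaks. C1-C4 breaks. C4-N8 forms. C1-C11 rises to a double bond. I read the fragments one by one. One has three heavy atoms: C1, C11 and the nitrogen that stays on C11, in a short chain of two double bonds. The hydrogen on that nitrogen stays there too. The other has five: C4 bears N8, still an amino group, beside the terminal methylene and the ethyl group. In the fragment with C4, the double bond to the terminal methylene is the same one as at the start. The ethyl group and the terminal methylene pass through unchanged. The amino group has moved from C11 to C4, and the chain has come apart between C1 and C4. At the transition state C1, C4, N8 and C11 form a ring of four atoms. All four are heavy atoms. Each hydrogen ends on the atom where it began.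

Now I lay the two arrows side by side. Both start from one molecule and end at two. Both drawings are neutral overall. Each arrow breaks two bonds and forms one, and each has one further bond that rises to a double bond. In the first reaction both broken bonds run to hydrogen. In the second reaction they run between heavy atoms, one carbon to carbon and one carbon to nitrogen. The first molecule has a ring that survives. The second has a chain that splits. Oxygen stands in the first molecule alone. The second molecule has two nitrogens, the first has one. The first product set carries formal charges, the second carries none. Reading the two arrows for what they share, I note that in the first reaction a hydrogen is among the atoms whose bonds form or break, in the second reaction none is; both start from one molecule and end as more than one; the two are paired because their electronic barriers lie within 5.0 kcal/mol, their heavy atoms within three, they share no molecule and are not of one class.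

All barriers here stand at ωB97M-V/def2-TZVP on geometries from B3LYP-D3(BJ)/def2-SVP in the gas phase; each barrier is counted from the minimum at the reactant end of the path. A frequency calculation at B3LYP-D3(BJ)/def2-SVP gives the zero-point and thermal terms; the temperature is 298.15 K.

The barrier of the first reaction, kind by kind, in kcal/mol: 93.4 (electronic energy), 87.0 (with zero-point energy), 87.1 (enthalpy), 87.6 (free energy, harmonic, 1 atm), 87.2 (free energy, low modes after Grimme, 1 M).

From electronic energy to free energy, the second reaction's barrier in kcal/mol reads 93.3 (electronic energy), 90.2 (zero-point energy added), 89.9 (enthalpy), 91.2 (free energy, harmonic, 1 atm), 90.8 (free energy, low modes after Grimme, 1 M).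

Each arrow has a single molecule on its left, and each drawing ends with two on its right. A move of the standard state from 1 atm to 1 M changes neither free-energy barrier: one species goes in and one saddle point comes out in each reaction. The low modes' treatment after Grimme moves the first reaction's barrier by -0.4 and the second's by -0.4 kcal/mol in the last step, apart from the standard state.

The two barriers, within 1.0 kcal/mol of each other in electronic energy, lie 3.6 kcal/mol apart in free energy (low modes after Grimme, 1 M), the second reaction's the higher. Zero-point energy changes the first reaction's barrier less the second's by -3.3, the step to enthalpy by +0.4, the step to free energy by -0.8 and the last step by 0.0 kcal/mol: -3.7 kcal/mol in all, from +0.1 kcal/mol in electronic energy to -3.6 kcal/mol in free energy (low modes after Grimme, 1 M); a plus raises the first reaction's barrier against the second's. No other step moves the gap as far as zero-point energy does; that step leads in 81 of every 100 pairs of this kind (a hydrogen at the changing bonds in one reaction alone; both from one molecule to more than one) drawn as this one is, computed alike, in which one step leads at all. Zero-point energy shifts the first reaction's barrier by -6.4 and the second reaction's by -3.1 kcal/mol; 3.3 kcal/mol lies between the two steps, and the lower one is the first reaction's.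

C12-H12a sits on the ring carbon C12, the methylene between O10 and the ring carbon with the two methyl groups. In the calculation, above 2,500 cm-1 the first reaction has nine modes in the reactant and seven at the saddle point, the second twelve and twelve; in both the first count equals the number of bonds to hydrogen atoms; in the first reaction two bonds to hydrogen break, C12-H12a and C12-H12b, and two such modes are missing at the saddle point; in the second reaction none breaks and none is missing. Both drawings carry bonds to hydrogen and everything else besides, and the first reaction's zero-point step has -8.7 from the modes above 2,500 cm-1 and +2.3 kcal/mol from all other modes together, the second's -0.3 and -2.8 kcal/mol: the part of the modes above 2,500 cm-1 is the lower in the first reaction, by 8.4 kcal/mol. For my pair of drawings, as in 82 of 100 pairs of this kind, the reaction with a hydrogen among the atoms whose bonds form or break has the lower zero-point step; this share is counted over all pairs of the kind, and asks only which zero-point step is the lower. The modes above 2,500 cm-1 are the stretches of the bonds to hydrogen; in the first reaction the two bonds to hydrogen that break have no such stretch at the saddle point, and these stretches' zero-point energy comes off the barrier; all other modes together take back 5.1 kcal/mol of the 8.4 kcal/mol that the modes above 2,500 cm-1 put between the two zero-point steps.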